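`c1ccc([C:6]2=[C:1](C3OCCO3)[C:3](=[O:7])[C:10](=[O:9])[O:2]2)cc1`

We have two five-membered rings on the board, and we read them atom by atom. In both, O2, C10, C3, C1 and C6 make up the ring; C6 carries a phenyl group, C10 carries O9 and C3 carries O7 as carbonyl oxygens. C1 carries the group we change: a dioxolanyl group in `[O:9]=[C:10]1[O:2][C:6](c2ccccc2)=[C:1](C2OCCO2)[C:3]1=[O:7]` and a chloro group in `[O:9]=[C:10]1[O:2][C:6](c2ccccc2)=[C:1](Cl)[C:3]1=[O:7]`. Two bonds must break, O2-C10 and C10-C3, and C10 leaves with O9 as carbon monoxide. What remains is a ketene, `[O:7]=[C:3]=[C:1]([C:6](=[O:2])c1ccccc1)C1OCCO1` on one side and `[O:7]=[C:3]=[C:1](Cl)[C:6](=[O:2])c1ccccc1` on the other, with O2 now a benzoyl carbonyl oxygen on C6.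

The changed group does not sit on an atom that loses a neighbour. C1 keeps all its neighbours and stands between C3 and C6. C3 is an end of C10-C3, and C6 carries O2, the end of O2-C10.

What should this group do, judging from the structures alone? The forecaster pictured negative charge developing over C3, C1 and O2 as the ring opened. The forecaster reasoned that a group on C1 that draws electron density should stabilise this charge and lower the barrier. The forecaster judged that chlorine on C1 would pull strongly through the sigma framework. The forecaster thought that the oxygens of the dioxolanyl group would pull too, but that the intervening carbon would weaken the pull at C1. The forecaster concluded that the chloro member would have the lower barrier, and it guessed a figure for the gap.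

What follows is electronic energy at ωB97M-V/def2-TZVP on geometries from B3LYP-D3(BJ)/def2-SVP in the gas phase wherever nothing else is named, with each barrier counted from the reactant at its lowest located minimum. The blind forecast that the chloro member would have the lower barrier does not hold: the barrier in electronic energy above the reactant at its lowest located minimum at ωB97M-V/def2-TZVP//B3LYP-D3(BJ)/def2-SVP in the gas phase for the 1,3-dioxolan-2-yl member, 31.1 kcal/mol, is lower than that for the chloro member, 33.2 kcal/mol. As for the size of the separation, the blind forecast of 1.5 kcal/mol for the gap by which the chloro member would lie below the other, both barriers taken in electronic energy above the reactant at its lowest located minimum at ωB97M-V/def2-TZVP//B3LYP-D3(BJ)/def2-SVP in the gas phase, came out 3.6 kcal/mol too large. Side by side, the barrier in electronic energy above the reactant at its lowest located minimum at ωB97M-V/def2-TZVP//B3LYP-D3(BJ)/def2-SVP in the gas phase of the chloro member lies 2.1 kcal/mol above that of the 1,3-dioxolan-2-yl member.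

Now we go to the two saddle points, and by bond order is meant the Wiberg bond order in the IAO basis, at B3LYP-D3(BJ)/def2-SVP. We begin at C10-C3, the bond with an end on the neighbour of C1, and we ask as well how far each breaking bond has come. The two members are about the same in the C10-C3 distance, the share of its change in bond order that O2-C10 has made and the share of its change in bond order that C10-C3 has made, all at the transition state. Inside the chloro member, at the transition state of the chloro member, O2-C10 is further along than C10-C3. Still to place is the length of O2-C10. O2-C10 at the transition state of the chloro member, 2.16 Å, is longer than that bond at the transition state of the 1,3-dioxolan-2-yl member, 2.09 Å. Along the path as a whole, the transition state is late in both members.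

Next we walk on to the end of the step, the carbon monoxide and the ketene pulled apart. The reaction energy in electronic energy between the separate, relaxed molecules of the two sides at ωB97M-V/def2-TZVP//B3LYP-D3(BJ)/def2-SVP in the gas phase for the 1,3-dioxolan-2-yl member, 15.3 kcal/mol, is lower than that for the chloro member, 19.8 kcal/mol. The barriers can also be read with the method that gave the geometries. The barrier in electronic energy above the reactant at its lowest located minimum at B3LYP-D3(BJ)/def2-SVP in the gas phase for the 1,3-dioxolan-2-yl member, 32.4 kcal/mol, is lower than that for the chloro member, 35.5 kcal/mol.

And the O2-C10 distance at the transition state, does it go along with the barrier in this pair?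

In this pair the lower barrier in electronic energy above the reactant at its lowest located minimum at ωB97M-V/def2-TZVP//B3LYP-D3(BJ)/def2-SVP in the gas phase goes with the shorter O2-C10 distance at the transition state.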